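Let us begin with what stands on the board. The three-atom partner is `C[C:9]#[N+:6][CH2-:5]`: a methyl group sits on C9, N6 in the middle has the formal positive charge, and C5 is a methylene end with the formal negative charge. Its partner is the alkene `C[C:1](C1OCCO1)=[CH2:3]`. C3 is a bare methylene end and holds nothing but hydrogens. C1 bears a methyl group and a dioxolane ring, attached through the ring carbon that stands between the two oxygens. The oxygens are therefore one atom away from the alkene carbon.

Where can the new bonds go? Each end of the three-atom partner can meet either end of the alkene, and that gives us a fork.

One way is `C[C:9]#[N+:6][CH2-:5].C[C:1](C1OCCO1)=[CH2:3]>>C[C:9]1=[N:6][CH2:5][CH2:3][C@:1]1(C)C1OCCO1`. Here C9-C1 forms and C5-C3 forms, and the product is `C[C:9]1=[N:6][CH2:5][CH2:3][C@:1]1(C)C1OCCO1`. This is the substituted carbon at substituted carbon path: the carbon with the methyl group meets the alkene carbon with two groups. In this product the quaternary C1 stands next to C9, and the two methylene carbons, C3 and C5, are neighbours.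

The other way is `C[C:9]#[N+:6][CH2-:5].C[C:1](C1OCCO1)=[CH2:3]>>C[C:9]1=[N:6][CH2:5][C@:1](C)(C2OCCO2)[CH2:3]1`. Here C9-C3 forms and C5-C1 forms, and the product is `C[C:9]1=[N:6][CH2:5][C@:1](C)(C2OCCO2)[CH2:3]1`. This is the substituted carbon at unsubstituted carbon path. In this product C3 is a methylene bridging C9 and C1, and the quaternary C1 is joined to C5.

On both paths two bonds form, and C1-C3 drops to a single bond. Each product holds a new five-membered ring with a carbon-nitrogen double bond in it.

The forecaster reasoned that the oxygens would act only through the carbon they sit on. It expected the alkene to behave as a plain alkyl-substituted olefin. The forecaster reasoned that C5 would be the nucleophilic end (probably a mistake, as in a simple nitrile ylide like this one that end is usually the nitrile carbon, C9) and would lead the bonding. The forecaster thought that C5 would reach the open end C3 with nothing in its way. It reasoned that the long C9-C1 contact would take up the quaternary centre. The forecaster thought that the other path would push C5 onto C1 past both of its groups. The forecaster expected that the substituted carbon at substituted carbon path would have the lower barrier. It also guessed a figure for the gap.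

We need one convention on the board before any energy: unless something else is named, barriers are counted from the separated molecules and given in electronic energy, in the gas phase, at ωB97M-V/def2-TZVP//B3LYP-D3(BJ)/def2-SVP. The blind forecast that the substituted carbon at substituted carbon path would have the lower barrier holds: the barrier in electronic energy above the separated molecules at ωB97M-V/def2-TZVP//B3LYP-D3(BJ)/def2-SVP in the gas phase on the substituted carbon at substituted carbon path, 5.1 kcal/mol, is lower than that on the substituted carbon at unsubstituted carbon path, 6.4 kcal/mol. As for the size of the gap, the blind forecast of 3.0 kcal/mol for the gap by which the substituted carbon at substituted carbon path would lie below the other, both barriers taken in electronic energy above the separated molecules at ωB97M-V/def2-TZVP//B3LYP-D3(BJ)/def2-SVP in the gas phase, came out 1.7 kcal/mol too large, which counts as a hit.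

In the calculation, the barrier in electronic energy above the separated molecules at ωB97M-V/def2-TZVP//B3LYP-D3(BJ)/def2-SVP in the gas phase of the substituted carbon at substituted carbon path lies 1.3 kcal/mol below that of the substituted carbon at unsubstituted carbon path. The substituted carbon at substituted carbon path is favoured over the substituted carbon at unsubstituted carbon path, of the paths computed.

Now we walk up to the two saddle points, and for that we need a second convention: bond orders are Wiberg bond orders in the IAO basis and charges are IAO charges, at B3LYP-D3(BJ)/def2-SVP. The transition state is early in both paths. We take the pair of new bonds on each path in turn. At the transition state of the substituted carbon at substituted carbon path, C5-C3 and C9-C1 are about equally far along. Over on the other fork, at the transition state of the substituted carbon at unsubstituted carbon path, C9-C3 and C5-C1 are about equally far along. The two paths are about the same in the mean share of their change in bond order that the two forming bonds have made, the charge on C5 and the synchronicity, all at the transition state.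

What do the atoms at the ends of the new bonds carry? The computed saddle point of the substituted carbon at substituted carbon path has -0.32 e on C3 at the transition state of the substituted carbon at substituted carbon path, -0.01 e on C1 and 0.07 e on C9. The saddle point of the substituted carbon at unsubstituted carbon path has -0.29 e on C3 at the transition state of the substituted carbon at unsubstituted carbon path, -0.03 e on C1 and 0.05 e on C9.

Beyond the saddle points lie the two rings we drew at the start. The reaction energy in electronic energy between the separate, relaxed molecules of the two sides at ωB97M-V/def2-TZVP//B3LYP-D3(BJ)/def2-SVP in the gas phase on the substituted carbon at unsubstituted carbon path, -79.3 kcal/mol, and that on the substituted carbon at substituted carbon path, -78.8 kcal/mol, are about the same.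

We go back to the two barriers for a final look: the barrier in electronic energy above the separated molecules at B3LYP-D3(BJ)/def2-SVP in the gas phase on the substituted carbon at unsubstituted carbon path, 3.0 kcal/mol, is higher than that on the substituted carbon at substituted carbon path, 1.7 kcal/mol.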